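The question: what barrier and what reaction energy does each of several levels of theory give for one step, on geometries optimised at a single level?

The step as drawn is `[CH2:7]=[S+:9][O-:3].O=C/[CH:2]=[CH:8]/C(F)(F)F>>O=C[C@H:2]1[O:3][S:9][CH2:7][C@@H:8]1C(F)(F)F`. In the alkene, C2 carries the formyl group, C8 carries the trifluoromethyl group, and C2 and C8 share the double bond. In the other reactant, C7 is a methylene end doubly bonded to S9, which bears a formal positive charge, and S9 holds O3, which bears a formal negative charge.

The step drawn here, read from left to right, is a 1,3-dipolar cycloaddition of a sulfine (a thiocarbonyl oxide) to an alkene.

Two bonds form, C7-C8 and O3-C2, while C8-C2 drops to a single bond and C7-S9 drops to a single bond. The product holds a ring of five atoms, C2, O3, S9, C7 and C8, with the formyl group on C2 and the trifluoromethyl group on C8.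

The calculation locates the saddle point and the minima on both sides at B3LYP-D3(BJ)/def2-SVP in the gas phase. At that saddle point the reacting atoms form a ring of five atoms, and the shape is exo, with the formyl group s-cis to the reacting C2-C8 double bond. Every other level named below is a single point on those geometries. Three questions are open. How high is the barrier at each level? What reaction energy does each level give? How far does each barrier stand from the one at the geometry's own level?

Unless something else is named, an energy here is an electronic energy at B3LYP-D3(BJ)/def2-SVP in the gas phase, and a barrier is counted from the separated molecules. The geometry's own level opens the answer with a 2.3 kcal/mol barrier in electronic energy above the separated molecules at B3LYP-D3(BJ)/def2-SVP in the gas phase. With the basis set of the optimisation kept, the next single point gives a 10.5 kcal/mol barrier in electronic energy above the separated molecules at B3LYP/def2-SVP//B3LYP-D3(BJ)/def2-SVP in the gas phase. Turning to a second functional, the calculation arrives at a 10.8 kcal/mol barrier in electronic energy above the separated molecules at PBE0-D3(BJ)/def2-TZVP//B3LYP-D3(BJ)/def2-SVP in the gas phase. A third functional brings an 11.4 kcal/mol barrier in electronic energy above the separated molecules at ωB97X-D/6-311+G(d,p)//B3LYP-D3(BJ)/def2-SVP in the gas phase. The fourth functional is taken with two basis sets: the first of them yields an 8.0 kcal/mol barrier in electronic energy above the separated molecules at M06-2X/6-311+G(d,p)//B3LYP-D3(BJ)/def2-SVP in the gas phase, and the second yields a 14.1 kcal/mol barrier in electronic energy above the separated molecules at M06-2X/def2-TZVP//B3LYP-D3(BJ)/def2-SVP in the gas phase.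

Now the reaction energies, in the same sequence of levels. The optimisation level comes to a reaction energy of -46.4 kcal/mol in electronic energy between the separate, relaxed molecules of the two sides at B3LYP-D3(BJ)/def2-SVP in the gas phase. The single point in the same basis set gives a reaction energy of -39.2 kcal/mol in electronic energy between the separate, relaxed molecules of the two sides at B3LYP/def2-SVP//B3LYP-D3(BJ)/def2-SVP in the gas phase. The second functional brings a reaction energy of -37.1 kcal/mol in electronic energy between the separate, relaxed molecules of the two sides at PBE0-D3(BJ)/def2-TZVP//B3LYP-D3(BJ)/def2-SVP in the gas phase. The third brings a reaction energy of -44.5 kcal/mol in electronic energy between the separate, relaxed molecules of the two sides at ωB97X-D/6-311+G(d,p)//B3LYP-D3(BJ)/def2-SVP in the gas phase. The fourth functional yields a reaction energy of -50.1 kcal/mol in electronic energy between the separate, relaxed molecules of the two sides at M06-2X/6-311+G(d,p)//B3LYP-D3(BJ)/def2-SVP in the gas phase with its first basis set and a reaction energy of -38.9 kcal/mol in electronic energy between the separate, relaxed molecules of the two sides at M06-2X/def2-TZVP//B3LYP-D3(BJ)/def2-SVP in the gas phase with its second.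

That leaves the shifts of the barrier against the geometry's own level. In electronic energy in the gas phase, the change from B3LYP-D3(BJ)/def2-SVP to B3LYP/def2-SVP//B3LYP-D3(BJ)/def2-SVP raises the barrier, counted from the separated molecules, by 8.2 kcal/mol. Next, in electronic energy in the gas phase, the change from B3LYP-D3(BJ)/def2-SVP to PBE0-D3(BJ)/def2-TZVP//B3LYP-D3(BJ)/def2-SVP raises the barrier, counted from the separated molecules, by 8.5 kcal/mol. For the third functional, in electronic energy in the gas phase, the change from B3LYP-D3(BJ)/def2-SVP to ωB97X-D/6-311+G(d,p)//B3LYP-D3(BJ)/def2-SVP raises the barrier, counted from the separated molecules, by 9.1 kcal/mol. With the fourth functional and its first basis set, in electronic energy in the gas phase, the change from B3LYP-D3(BJ)/def2-SVP to M06-2X/6-311+G(d,p)//B3LYP-D3(BJ)/def2-SVP raises the barrier, counted from the separated molecules, by 5.7 kcal/mol. With its second basis set, in electronic energy in the gas phase, the change from B3LYP-D3(BJ)/def2-SVP to M06-2X/def2-TZVP//B3LYP-D3(BJ)/def2-SVP raises the barrier, counted from the separated molecules, by 11.8 kcal/mol.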